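Two bonds have to be made in `O=[C:4]=[C:2](F)F.CC(C)(Br)[C:6]#[CH:3]>>CC(C)(Br)[C:6]1=[CH:3][C:4](=O)[C:2]1(F)F`: C2-C6 and C4-C3. None is drawn as breaking outright. C2-C4 drops to a single bond, and C3-C6, a triple bond in `[CH:3]#[C:6]C(C)(C)Br`, is drawn as a double bond in `CC(C)(Br)[C:6]1=[CH:3][C:4](=O)[C:2]1(F)F`. The ketene `O=[C:4]=[C:2](F)F` brings C2 and C4, and the alkyne brings C3 and C6, so each new bond joins a carbon of one molecule to a carbon of the other. C2 carries the two fluorine atoms, C4 keeps its oxygen, C3 keeps its hydrogen, and C6 keeps the carbon that bears bromine and two methyl groups. The drawn product holds a ring of four carbon atoms.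

The step drawn here, read from left to right, is a [2+2] cycloaddition of a ketene with an alkyne to a cyclobutenone.

How high is the barrier of this step? One saddle point can carry several numbers, all of them correct, so which number belongs to which kind of energy? Unless something else is named, barriers are counted from the separated molecules and given in electronic energy, in the gas phase, at ωB97M-V/def2-TZVP//B3LYP-D3(BJ)/def2-SVP.

The calculation finds a barrier that comes to 5.8 kcal/mol in electronic energy above the separated molecules at ωB97M-V/def2-TZVP//B3LYP-D3(BJ)/def2-SVP in the gas phase. What does zero-point energy do to that number? The step has a barrier that comes to 6.2 kcal/mol in electronic energy with zero-point energy above the separated molecules at ωB97M-V/def2-TZVP//B3LYP-D3(BJ)/def2-SVP in the gas phase, and going from electronic energy to electronic energy with zero-point energy at B3LYP-D3(BJ)/def2-SVP in the gas phase moves the barrier, counted from the separated molecules, by 0.4 kcal/mol: the two values count as about the same. Does enthalpy move it any further? Here the step shows a barrier that comes to 5.9 kcal/mol in enthalpy above the separated molecules at ωB97M-V/def2-TZVP//B3LYP-D3(BJ)/def2-SVP in the gas phase, and going from electronic energy to enthalpy at B3LYP-D3(BJ)/def2-SVP in the gas phase moves the barrier, counted from the separated molecules, by 0.1 kcal/mol: the two values count as about the same.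

What happens at the free energy? The harmonic treatment brings a barrier that comes to 17.4 kcal/mol in free energy (harmonic, 1 atm) above the separated molecules at ωB97M-V/def2-TZVP//B3LYP-D3(BJ)/def2-SVP in the gas phase. In the same comparison, going from electronic energy to free energy (harmonic, 1 atm) at B3LYP-D3(BJ)/def2-SVP in the gas phase raises the barrier, counted from the separated molecules, by 11.6 kcal/mol. How does the treatment of the low modes change this? The step now has a barrier that comes to 18.8 kcal/mol in free energy (low modes after Grimme, 1 atm) above the separated molecules at ωB97M-V/def2-TZVP//B3LYP-D3(BJ)/def2-SVP in the gas phase. Put as a shift, going from electronic energy to free energy (low modes after Grimme, 1 atm) at B3LYP-D3(BJ)/def2-SVP in the gas phase raises the barrier, counted from the separated molecules, by 13.0 kcal/mol.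

A free energy for dissolved molecules refers to a standard state of fixed concentration, in place of the fixed pressure of a gas. What does this change of reference do to the two free energies? The harmonic treatment now gives a barrier that comes to 15.5 kcal/mol in free energy (harmonic, 1 M) above the separated molecules at ωB97M-V/def2-TZVP//B3LYP-D3(BJ)/def2-SVP in the gas phase, and going from electronic energy to free energy (harmonic, 1 M) at B3LYP-D3(BJ)/def2-SVP in the gas phase raises the barrier, counted from the separated molecules, by 9.7 kcal/mol. The treatment after Grimme gives a barrier that comes to 16.9 kcal/mol in free energy (low modes after Grimme, 1 M) above the separated molecules at ωB97M-V/def2-TZVP//B3LYP-D3(BJ)/def2-SVP in the gas phase, and going from electronic energy to free energy (low modes after Grimme, 1 M) at B3LYP-D3(BJ)/def2-SVP in the gas phase raises the barrier, counted from the separated molecules, by 11.1 kcal/mol.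

Where does the step lead? The step has a -70.8 kcal/mol reaction energy in electronic energy between the minima at the two ends of the path at B3LYP-D3(BJ)/def2-SVP in the gas phase. The step shows a -72.3 kcal/mol reaction energy in electronic energy between the minima at the two ends of the path at ωB97M-V/def2-TZVP//B3LYP-D3(BJ)/def2-SVP in the gas phase.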